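`c1(OC)ccc(-c2no[c:5](n2)[CH:4]2[CH2:1][CH2:3][N:6]([S:8](C)(=O)=O)[CH2:2][CH2:7]2)cc1OC1CCCC1`

Look first at what hangs on this piperidine. The nitrogen N6 carries a methylsulfonyl group through S8, and the opposite ring carbon C4 carries an oxadiazole ring through C5. The far carbon of that oxadiazole holds a benzene ring, which bears a methoxy group and, on the neighbouring carbon, a cyclopentyloxy group. Here is the whole molecule: `c1(OC)ccc(-c2no[c:5](n2)[CH:4]2[CH2:1][CH2:3][N:6]([S:8](C)(=O)=O)[CH2:2][CH2:7]2)cc1OC1CCCC1`.

The motion is a piperidine ring passing out of its chair. Read around the ring, C1-C3-N6-C2-C7-C4 is the part that folds, and the methylsulfonyl and oxadiazole groups ride on it at opposite ends. Both energies and geometries were obtained with a neural network potential, OrbMol v2. The drawing leaves several things open. How do those groups stand on the chair at the start, and is that chair the better of the pair? What shape does the ring fold into? Does the total pucker change much on the way? Does N6 keep its pyramid? Do the groups on the ring stay still while it folds? What does the trip cost?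

S8 on N6 is equatorial and C5 on C4 is axial in the starting chair. The path starts from this chair, which need not be the lower one. The ring sets out as a chair and finishes as a twist-boat. The potential was built to copy ωB97M-V/def2-TZVPD. At the transition state the total pucker of the ring comes to 0.58 Å; it is 0.56 Å in the chair and 0.75 Å in the twist-boat. The sum of the three bond angles at N6 reads 360° at the saddle, against about 340° in the chair and about 360° in the twist-boat. A turn about C5-C4 comes with the motion, and a turn about N6-S8 comes with the motion.

Numbers mean gas-phase electronic energy, measured from the starting minimum. The path takes a climb of 5.9 kcal/mol to the saddle point. The path started from one initial conformer. The end lies 2.3 kcal/mol above the start. The twist-boat faces a barrier of 3.6 kcal/mol for the way back. Other ways out of this chair, and the other chair, were not computed.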